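To the forecaster, the step from `C=C1[CH:1](N)[CH:6]1[CH2:9][C:3](C)=O` to `C=C([CH:1](N)[C:3](C)=O)[CH:6]=[CH2:9]` looked like an acetyl group walking from one carbon to another while a small ring opens beside it. The drawn structures say what has to happen. The reactant carries a three-membered ring with a methylene group outside it; C1 bears the amino group, C6 bears the side chain, and C9 links C6 to the carbonyl carbon C3. In the product the ring is gone. C1-C3 forms, C1-C6 breaks, C3-C9 breaks, and C6-C9 rises to a double bond that stands next to the methylene group.

The forecaster reasoned that a change of three bonds in a single event would normally be costly. It thought that two features should reduce the cost. The opening of the small ring and the new diene were expected to make the step strongly downhill. The forecaster argued that the amino group on C1 would support whatever open-shell or cationic character develops there, and that the carbonyl group would do likewise for the migrating carbon. Against this, the forecaster judged that a migrating carbon should be harder to move than a hydrogen, since it would have to bridge both termini through long partial bonds. The forecaster inferred that the ring bond would be stretched beyond its normal length yet not separated, and that the new bond would still be long at the saddle point. The forecaster concluded that bond making would only be starting while bond breaking was partly advanced, and that the energy release would pull the saddle point toward the reactant side.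

The geometry comes next. In the optimised structure the reacting atoms C1, C3, C9 and C6 form a ring of four atoms, and the stationary point has a single imaginary frequency of 628i cm-1. The new bond is the natural place to start: the saddle point shows C1-C3 at 2.28 Å at the transition state, to be set against C1-C3 at 1.54 Å at the product end of the path. The blind forecast of 2.20 Å for C1-C3 at the transition state came out 0.08 Å too short, which counts as a hit. The ring bond starts with C1-C6 at 1.55 Å at the reactant end of the path, and the calculation finds C1-C6 at 2.18 Å at the transition state. On this distance, the forecast of 2.00 Å for C1-C6 came out 0.18 Å too short. The bond that releases the acetyl group appears as C3-C9 at 1.94 Å, and C1-C6 at the transition state, 2.18 Å, is longer than C3-C9, 1.94 Å.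

Lengths alone do not say how much bonding remains. For that purpose, charges are IAO charges and bond orders are Wiberg bond orders in the IAO basis, at B3LYP-D3(BJ)/def2-SVP. In these terms the structure has a bond order of 0.28 for C1-C3 at the transition state, a bond order of 0.16 for C1-C6 and a bond order of 0.45 for C3-C9. The bond between C6 and C9 carries a bond order of 1.27 for C6-C9. Expressed as progress, C1-C6 has covered 83% of the way to its product bond order, while C3-C9 has covered 53% of the way to its product bond order. For the new bond, C1-C3 has covered 30% of the way to its product bond order. The sequence on the way through is also settled for the ring bond: along the path C1-C6 changes before C3-C9, and along the path C1-C3 lags behind C1-C6. The motion at the saddle point itself is distributed otherwise: of the stretching of the three forming and breaking bonds in the imaginary mode, C3-C9 makes up 61%, and of the stretching of the three forming and breaking bonds in the imaginary mode, C1-C6 makes up 2%. The path runs in one stage, with a synchronicity of 0.75 at the transition state. Averaged over the bonds, the three forming and breaking bonds have made 55% of their change in bond order on average at the transition state. As to where the saddle point lies, the blind forecast that the transition state would be early does not hold: the transition state is central.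

The energies remain, and a convention is needed for them: what follows is electronic energy at ωB97M-V/def2-TZVP on geometries from B3LYP-D3(BJ)/def2-SVP in the gas phase wherever nothing else is named, with each barrier counted from the minimum at the reactant end of the path. The two ends of the step are separated by a -18.2 kcal/mol reaction energy in electronic energy between the minima at the two ends of the path at ωB97M-V/def2-TZVP//B3LYP-D3(BJ)/def2-SVP in the gas phase. The climb to the four-membered saddle point is a barrier in electronic energy above the minimum at the reactant end of the path at ωB97M-V/def2-TZVP//B3LYP-D3(BJ)/def2-SVP in the gas phase that comes to 62.7 kcal/mol. The blind forecast of 32.0 kcal/mol for the barrier in electronic energy above the minimum at the reactant end of the path at ωB97M-V/def2-TZVP//B3LYP-D3(BJ)/def2-SVP in the gas phase came out 30.7 kcal/mol too low.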